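What barrier does this step have, and how much does the number depend on the level of theory?

In `F[C:4]F.CCO[C:6]1=[CH:2]C(=O)CCC1>>CCO[C@:6]12CCCC(=O)[C@H:2]1[C:4]2(F)F`, C4-C6 and C4-C2 are the new bonds to make, and C6-C2 drops to a single bond. C4 is the carbene carbon and carries two fluorine atoms. C6 bears the ethoxy group, and C2 is the ring carbon beside the ketone carbonyl. Both of these carbons belong to a six-membered ring, and the product carries a three-membered ring fused onto it. As drawn, from left to right, this step is an addition of a singlet carbene to an alkene (cyclopropanation).

The saddle point and the minima on both sides were optimised at B3LYP-D3(BJ)/def2-SVP, and each of the three other levels is a single point on those geometries. How high is the saddle point at the geometry's own level? What does each other level do to that number? And what reaction energy belongs to each level?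

Unless something else is named, an energy here is an electronic energy at B3LYP-D3(BJ)/def2-SVP in the gas phase and a barrier is counted from the separated molecules.

Take the shifts one at a time, beginning with the level whose name differs from the geometry's level in its basis set alone. With B3LYP-D3(BJ)/def2-SVP as the reference, B3LYP-D3(BJ)/6-31G(d)//B3LYP-D3(BJ)/def2-SVP moves the barrier, counted from the separated molecules, by no more than 0.5 kcal/mol, in electronic energy in the gas phase: the two values count as about the same. Next stands a level whose name changes the functional and keeps the basis set. With B3LYP-D3(BJ)/def2-SVP as the reference, ωB97X-D/def2-SVP//B3LYP-D3(BJ)/def2-SVP gives a barrier, counted from the separated molecules, that is 3.7 kcal/mol higher, in electronic energy in the gas phase. The remaining level changes both functional and basis set. With B3LYP-D3(BJ)/def2-SVP as the reference, ωB97M-V/def2-TZVP//B3LYP-D3(BJ)/def2-SVP gives a barrier, counted from the separated molecules, that is 8.3 kcal/mol higher, in electronic energy in the gas phase.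

Now the barriers themselves, in the same order. The optimised saddle point comes with a 7.2 kcal/mol barrier at B3LYP-D3(BJ)/def2-SVP in the gas phase, in electronic energy, above the separated molecules. The first single point yields a 6.7 kcal/mol barrier at B3LYP-D3(BJ)/6-31G(d)//B3LYP-D3(BJ)/def2-SVP in the gas phase, in electronic energy, above the separated molecules. From the second comes a 10.9 kcal/mol barrier at ωB97X-D/def2-SVP//B3LYP-D3(BJ)/def2-SVP in the gas phase, in electronic energy, above the separated molecules. The third brings a 15.5 kcal/mol barrier at ωB97M-V/def2-TZVP//B3LYP-D3(BJ)/def2-SVP in the gas phase, in electronic energy, above the separated molecules.

That leaves the other end of the step, where the three-membered ring is closed. For the product side the calculation arrives at a -38.8 kcal/mol reaction energy at B3LYP-D3(BJ)/def2-SVP in the gas phase, in electronic energy, between the separate, relaxed molecules of the two sides. The first single point puts there a -36.3 kcal/mol reaction energy at B3LYP-D3(BJ)/6-31G(d)//B3LYP-D3(BJ)/def2-SVP in the gas phase, in electronic energy, between the separate, relaxed molecules of the two sides. The second supplies a -43.4 kcal/mol reaction energy at ωB97X-D/def2-SVP//B3LYP-D3(BJ)/def2-SVP in the gas phase, in electronic energy, between the separate, relaxed molecules of the two sides. The third ends the list with a -34.2 kcal/mol reaction energy at ωB97M-V/def2-TZVP//B3LYP-D3(BJ)/def2-SVP in the gas phase, in electronic energy, between the separate, relaxed molecules of the two sides.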